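`C=[CH:6][C@@:4](C)(O)[C:3](C)(C)[CH:7]=O`

Take C7-C6, C4-C6 and C3-C7, with C4-C3 beside them: which of these has to be made, which broken, and which changes its order? Read it off the reaction as drawn: `C=[CH:6][C@@:4](C)(O)[C:3](C)(C)[CH:7]=O>>C[C:3](C)=[C:4](C)O.C=[CH:6][CH:7]=O`. A class means here the same pattern of bonds that form, break or change their order, between the same elements; its members are steps of two public data sets, computed anew.

What are you looking at on the left? One open-chain molecule with eight carbons and two oxygens, and at its centre a bond between two fully substituted carbons, C4 and C3. C4 is a stereocentre. It bears a methyl group, a hydroxyl group, C3, and the vinyl group through C6. C3 bears two methyl groups, C4, and the aldehyde carbon C7. C6 carries one hydrogen and a double bond to a methylene end; C7 carries one hydrogen and a double bond to oxygen. Are C6 and C7 bonded to each other? In the reactant, no: the chain between them runs through C4 and C3.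

Now the changes, all in the same step. C4-C6 breaks, so the vinyl group leaves C4. C3-C7 breaks, so the aldehyde group leaves C3. C7-C6 forms, and these two groups are joined to each other. At the saddle point the reacting atoms C3, C4, C6 and C7 form a ring of four atoms.

What is new on the right? C4-C3 rises to a double bond, and this gives an enol: C3 now bears its two methyl groups, C4 its methyl and hydroxyl groups. The other product is propenal, with C7-C6 as its new bond. No hydrogen moves between atoms, and each oxygen stays on its carbon.

Gas phase, electronic energies, barriers from the minimum at the reactant end of the path; the geometries come from B3LYP-D3(BJ)/def2-SVP. This step's barrier reads 59.6 kcal/mol at B3LYP/def2-SVP and 59.7 kcal/mol at B3LYP-D3(BJ)/def2-SVP, a move by +0.1 kcal/mol. Eight of ten of the 413 steps of its class computed alike show a move between -1.3 kcal/mol and +0.1 kcal/mol, with a median of -0.5 kcal/mol: this step lies at the upper edge of that span. Between B3LYP/def2-SVP and B3LYP-D3(BJ)/def2-SVP the class's median move is small, -0.5 kcal/mol: on a next step of this class computed alike it is the allowance that counts: 0.8 kcal/mol around the barrier at B3LYP/def2-SVP with the median added, as in eight of ten or more of these steps. For this step too the sum came within the allowance: 59.1 kcal/mol, 0.6 kcal/mol from its barrier at B3LYP-D3(BJ)/def2-SVP; taken as it is, the barrier at B3LYP/def2-SVP misses that at B3LYP-D3(BJ)/def2-SVP by 0.1 kcal/mol; this step is itself among the 413 steps counted.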